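I start from the drawing: `[CH:2]#[N+:3][NH-:5].C/[CH:6]=[N:8]/c1ccc([N+](=O)[O-])cc1>>C[C@H:6]1[NH:5][N:3]=[CH:2][N:8]1c1ccc([N+](=O)[O-])cc1`. On the left, C2 carries one hydrogen and is triply bonded to N3, which bears the positive formal charge. N5 stands next to N3, with one hydrogen and the negative formal charge. In the other molecule, C6 carries a methyl group and a hydrogen and is double-bonded to N8. N8 carries a phenyl ring with a nitro group at the para position.

On the right, C2-N8 and N5-C6 are new bonds. The atoms C6, N5, N3, C2 and N8 make a five-membered ring. N8-C6 drops to a single bond. C2-N3 is triple on the left and double on the right.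

As drawn, from left to right, this step is a 1,3-dipolar cycloaddition of a nitrile imine to an imine.

This step has one saddle point. How high is it? Which kind of energy do I quote? How far does the number move from one kind to the next, and from one level to another?

I fix my convention. Energies are given in electronic energy at ωB97M-V/def2-TZVP//B3LYP-D3(BJ)/def2-SVP in the gas phase, unless something else is named, and a barrier is counted from the separated molecules.

I begin with the bare electronic energy. The calculation finds a barrier of 6.6 kcal/mol in electronic energy above the separated molecules at ωB97M-V/def2-TZVP//B3LYP-D3(BJ)/def2-SVP in the gas phase.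

Now I add the zero-point energy. The computed step has a barrier of 8.2 kcal/mol in electronic energy with zero-point energy above the separated molecules at ωB97M-V/def2-TZVP//B3LYP-D3(BJ)/def2-SVP in the gas phase. Going from electronic energy to electronic energy with zero-point energy at B3LYP-D3(BJ)/def2-SVP in the gas phase raises the barrier, counted from the separated molecules, by 1.6 kcal/mol.

The enthalpy of activation is the enthalpy of the transition state minus the enthalpy of the separated molecules. For this step I write down a barrier of 7.5 kcal/mol in enthalpy above the separated molecules at ωB97M-V/def2-TZVP//B3LYP-D3(BJ)/def2-SVP in the gas phase. Going from electronic energy to enthalpy at B3LYP-D3(BJ)/def2-SVP in the gas phase moves the barrier, counted from the separated molecules, by 0.9 kcal/mol, which counts as about the same.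

Now free energy, with every mode harmonic. I get a barrier of 19.5 kcal/mol in free energy (harmonic, 1 atm) above the separated molecules at ωB97M-V/def2-TZVP//B3LYP-D3(BJ)/def2-SVP in the gas phase. Going from electronic energy to free energy (harmonic, 1 atm) at B3LYP-D3(BJ)/def2-SVP in the gas phase raises the barrier, counted from the separated molecules, by 12.9 kcal/mol.

I turn to the low modes and treat them after Grimme. That gives a barrier of 20.3 kcal/mol in free energy (low modes after Grimme, 1 atm) above the separated molecules at ωB97M-V/def2-TZVP//B3LYP-D3(BJ)/def2-SVP in the gas phase. Going from electronic energy to free energy (low modes after Grimme, 1 atm) at B3LYP-D3(BJ)/def2-SVP in the gas phase raises the barrier, counted from the separated molecules, by 13.7 kcal/mol.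

Then I change the standard state. With harmonic modes I write down a barrier of 17.6 kcal/mol in free energy (harmonic, 1 M) above the separated molecules at ωB97M-V/def2-TZVP//B3LYP-D3(BJ)/def2-SVP in the gas phase. Going from electronic energy to free energy (harmonic, 1 M) at B3LYP-D3(BJ)/def2-SVP in the gas phase raises the barrier, counted from the separated molecules, by 11.0 kcal/mol. With the low modes after Grimme I write down a barrier of 18.4 kcal/mol in free energy (low modes after Grimme, 1 M) above the separated molecules at ωB97M-V/def2-TZVP//B3LYP-D3(BJ)/def2-SVP in the gas phase. Going from electronic energy to free energy (low modes after Grimme, 1 M) at B3LYP-D3(BJ)/def2-SVP in the gas phase raises the barrier, counted from the separated molecules, by 11.8 kcal/mol.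

I keep the geometries now and swap the level. The barrier in electronic energy above the separated molecules in the gas phase, always with the saddle point and the minima on both sides as optimised at B3LYP-D3(BJ)/def2-SVP, comes to 3.3 kcal/mol at B3LYP-D3(BJ)/def2-SVP, 9.3 kcal/mol at B3LYP/6-31G(d), 5.6 kcal/mol at ωB97X-D/def2-SVP and 6.6 kcal/mol at ωB97M-V/def2-TZVP. I take each shift against the geometry's own level in turn. Going from B3LYP-D3(BJ)/def2-SVP to B3LYP/6-31G(d)//B3LYP-D3(BJ)/def2-SVP, in electronic energy in the gas phase, raises the barrier, counted from the separated molecules, by 6.0 kcal/mol. Going from B3LYP-D3(BJ)/def2-SVP to ωB97X-D/def2-SVP//B3LYP-D3(BJ)/def2-SVP, in electronic energy in the gas phase, raises the barrier, counted from the separated molecules, by 2.3 kcal/mol.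

Where does the step lead? The ring closure has a -54.0 kcal/mol reaction energy in electronic energy between the minima at the two ends of the path at B3LYP-D3(BJ)/def2-SVP in the gas phase. It also has a -57.3 kcal/mol reaction energy in electronic energy between the minima at the two ends of the path at ωB97M-V/def2-TZVP//B3LYP-D3(BJ)/def2-SVP in the gas phase.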